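How far along its path does the saddle point of this step lie, and how does that stand among steps of the same kind?

Start at the reactant end of the path, before any bond has started to change, with the reaction as drawn: `C[C:5]#[N+:8][O-:6].CN(C)/[CH:2]=[CH:9]/C#N>>CN(C)[C@@H:2]1[O:6][N:8]=[C:5](C)[C@H:9]1C#N`.

As drawn, from left to right, this step is a 1,3-dipolar cycloaddition of a nitrile oxide to an alkene.

At this end there are two separate molecules. The nitrile oxide is `C[C:5]#[N+:8][O-:6]`. Its reacting atoms run in a chain of three: C5, N8, O6. C5 is joined to N8 by a triple bond, N8 carries a formal positive charge, and O6, at the end of the chain, carries a formal negative charge. A methyl group stands on C5, and this is the one substituent of the molecule.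

The alkene is `CN(C)/[CH:2]=[CH:9]/C#N`. Its double bond joins C2 and C9, and each of these two carbons bears one hydrogen and one further group. On C2 stands a dimethylamino group, so the neighbour of C2 is a nitrogen carrying two methyl groups. On C9 stands a cyano group, so the neighbour of C9 is the carbon of that group.

Now look across the arrow to the product, `C[C:5]1=[N:8][O:6][C@@H:2](N(C)C)[C@@H:9]1C#N`. Each end of the three-atom chain has to meet a carbon of the alkene. C5-C9 forms, and this ties the carbon bearing the methyl group to the carbon bearing the cyano group. O6-C2 forms, and this ties the oxygen to the carbon bearing the dimethylamino group. That makes two new bonds, and as drawn none breaks. C5-N8 drops to a double bond, and C9-C2 drops to a single bond. O6 and N8 are joined by a single line on both sides of the arrow.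

The drawn product holds a five-membered ring of C2, O6, N8, C5 and C9. N8 and O6 carry no formal charge there. C2 now bears O6, the dimethylamino group and its hydrogen, and C9 bears the cyano group and its hydrogen, and both carbons are stereocentres as drawn. Every atom of the two reactants stays in the product.

At the saddle point, the five reacting atoms C2, C5, N8, O6 and C9 form a ring.

At B3LYP-D3(BJ)/def2-SVP in the gas phase: electronic energies, counted from the complex of the two partners; a bond's progress is the share made of its change in Wiberg bond order between the path's two ends.

The barrier comes to 19.9 kcal/mol, the reaction energy to -18.7 kcal/mol.

The saddle point in numbers: C5-C9 2.14 Å (bond order 0.33) and O6-C2 2.41 Å (bond order 0.18).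

27%: so far, on the mean, the two forming bonds have come at the saddle point; over 1,461 steps of the class, computed alike, the median is 26%, and the middle eight tenths run from 21% to 31%: this step lies inside that span.

Up to a reaction energy of -34.6 kcal/mol, their median, these steps make up the more downhill half, with saddle points at a median of 24%; the other half at 29%: in this class the bonds have come less far at the saddle points of the more downhill steps; this step is of the less downhill half.

Its class beside two others computed alike, in the order of their median reaction energies; each gives that median and the median of how far the bonds have come at the saddle points: this step's class, 1,461 steps: -34.6 kcal/mol, 26%; a Claisen-type [3,3]-sigmatropic rearrangement of an allyl vinyl or allyl aryl ether, sulfide or amine, 2,117 steps: -16.3 kcal/mol, 44%; a [1,5]-sigmatropic shift of a silyl group around a cyclopentadiene ring, 152 steps: +1.4 kcal/mol, 51%.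

A next step of this step's class has 5 points to allow for around the class's median: eight of ten or more of its steps keep within that; less far the more downhill that next step is. B3LYP-D3(BJ)/def2-SVP puts this step's reaction energy too high: on the same geometries ωB97M-V/def2-TZVP gives -30.6 kcal/mol. At ωB97M-V/def2-TZVP the median reaction energy for this step's class would be about -45 kcal/mol in place of -34.6 kcal/mol.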